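Groups on and next to the reacting atoms in `CC(C)[C:8]1=[CH:5][C@H:2](C)[C:6](=[O:1])[CH2:7]1>>CC(C)[C:8](/[CH:5]=[CH:2]/C)=[CH2:7].[C-:6]#[O+:1]`: C2 carries a methyl group and one hydrogen and is a stereocentre as drawn, C8 carries an isopropyl group, C5 carries one hydrogen, and C7 is a methylene carbon. The step drawn here, read from left to right, is a cheletropic loss of carbon monoxide from a cyclic ketone to a diene. The reactant `CC(C)[C:8]1=[CH:5][C@H:2](C)[C:6](=[O:1])[CH2:7]1` is a ketone with a five-membered ring of carbons, running C6, C2, C5, C8, C7 and back to C6. C6 is the carbonyl carbon, with O1 on it, and its two ring neighbours are C2 and C7, both saturated carbons. The ring double bond is C5-C8, and C6 is bonded to neither of its ends.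

In this step C6 leaves the ring: C2-C6 breaks and C7-C6 breaks, and no bond to a new partner forms. C6 departs with O1 as carbon monoxide, `[C-:6]#[O+:1]`, drawn with a triple bond between C6 and O1, a negative formal charge on C6 and a positive one on O1. In the ketone that same pair is joined by a double bond. What stays behind is the open-chain diene `[CH2:7]=[C:8](/[CH:5]=[CH:2]/C)C(C)C`, which has no ring. C2-C5 rises to a double bond, C8-C7 rises to a double bond, and C5-C8 drops to a single bond. C7 is now a methylene end, C8 keeps its isopropyl group, and C2 keeps its methyl group and one hydrogen and is no longer a stereocentre. The double bond C2-C5 is drawn trans, with the methyl group on C2 and the carbon C8 on opposite sides.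

On geometries from B3LYP-D3(BJ)/def2-SVP throughout: electronic energies in the gas phase, with barriers from the reactant at its lowest located minimum. 53.9 kcal/mol at B3LYP/def2-SVP, 52.7 kcal/mol at B3LYP-D3(BJ)/def2-SVP: this step's barrier moves by -1.2 kcal/mol between the two. That move has a median of -1.1 kcal/mol in its class (378 steps computed alike) and runs from -1.8 kcal/mol to -0.6 kcal/mol in eight of ten: this step lies inside that span. The barrier at B3LYP/def2-SVP with the class's median added came within 0.7 kcal/mol of the barrier at B3LYP-D3(BJ)/def2-SVP in eight of ten or more of these steps: allow for as much on a next step of the class. For this step too the sum came within the allowance: 52.8 kcal/mol, 0.1 kcal/mol from its barrier at B3LYP-D3(BJ)/def2-SVP.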